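`C/[N:7]=[NH+:3]/[C-:6](C)O.[CH4:9]`

Which groups sit on or next to the reacting atoms? The charged molecule carries a methyl group on N7, a hydrogen and the formal positive charge on N3, and a methyl group, a hydroxyl group and the formal negative charge on C6. N3 stands between the two other reacting atoms: it is double-bonded to N7 and single-bonded to C6. The partner is methane, whose carbon C9 bears H9 and three other hydrogens. With every reacting non-hydrogen atom labelled, the step is `C/[N:7]=[NH+:3]/[C-:6](C)O.[CH4:9]>>C[NH:7][NH:3][C:6](C)(O)[CH3:9]`.

The class of this step gathers steps that start from two molecules, drawn from a public data set and recomputed at one level, in each of which, as here, a carbon-carbon bond forms, a hydrogen-nitrogen bond forms, a carbon-hydrogen bond breaks and a nitrogen-nitrogen double bond becomes a single bond. For the class it counts which bonds change and which of them share an atom, nothing else in the molecules; no member has more than 9 non-hydrogen atoms.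

Which bonds form and which break? Two bonds form and one breaks. C9-H9 breaks, and each of its two atoms finds a new partner on the charged molecule: C6-C9 forms at the carbon end, and N7-H9 forms at the nitrogen end. Methane is thereby split across C6 and N7, the two atoms that flank N3.

What is new in the product? The drawn product carries no formal charge. C6 now bears a second methyl group, built on C9, and N7 now bears the former H9, with single bonds on both sides of N3.

In this class two molecules meet at the saddle point; its barriers here are measured from the separated molecules, at B3LYP-D3(BJ)/def2-SVP, gas phase, on that level's own geometries and harmonic frequencies. Vibrations keep half a quantum each even at absolute zero: the zero-point energy; its change on the way to the saddle point goes into the barrier. This step has an electronic barrier of 30.5 kcal/mol; with zero-point energy it stands at 30.4 kcal/mol: a correction of -0.1 kcal/mol. 36 steps counted for the class: a median correction of -1.1 kcal/mol, four in five between -2.0 kcal/mol and -0.4 kcal/mol; this step's correction lies over that range. On a further step of the class take 1.1 kcal/mol off the electronic barrier and keep a margin of 0.9 kcal/mol: that held in at least four of five counted steps. What the median correction gives here, 29.4 kcal/mol, misses the computed 30.4 kcal/mol by 1.0 kcal/mol: outside the margin.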